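What does it do to a four-membered ring closure when the carbonyl carbon that takes the new carbon-carbon bond carries a hydroxy group in place of a methyl group?

Two reactions are set side by side. In the hydroxy member, `NC(=O)O` meets the allene `C=C=CC`, written with labels as `N[C:7](O)=[O:1].C=[C:3]=[CH:5]C>>C=[C:3]1[C:7](N)(O)[O:1][CH:5]1C`. In the methyl member the allene is the same and the carbonyl partner is `C[C:7](N)=[O:1]`, giving `C=[C:3]1[CH:5](C)[O:1][C:7]1(C)N`. The drawings tell the same tale for both. C3, the central carbon of the allene, bonds to the carbonyl carbon C7, and the carbonyl oxygen O1 bonds to C5, the allene carbon that bears the methyl group. C5-C3 drops to a single bond, and C7-O1 drops to a single bond as well. The four reacting atoms make up a ring of four, an oxetane with a methylene group left outside the ring on C3.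

The group that varies stands on C7 itself, an atom that takes a new bond. The amino group on C7 is there in both members. Three things are open. How high is each barrier? How far has the bond to C7 come at each saddle point? Does the bond at the other corner of the ring, between O1 and C5, feel the change at all?

For the energies, what follows is electronic energy at B3LYP-D3/TZVP in the gas phase wherever nothing else is named, with each barrier counted from the separate reactants, each as the data set optimised it on its own. The energies are the RGD1 data set's own, at B3LYP-D3/TZVP; the set assigned each saddle point to its reaction with a trained classifier and reports no path followed from any of them at a DFT level; bond orders and charges are ours, at B3LYP-D3(BJ)/def2-SVP on the data set's geometries. On the barrier, the calculation gives this result: going from the methyl member to the hydroxy member lowers the barrier in electronic energy at B3LYP-D3/TZVP in the gas phase (above the separate reactants, each as the data set optimised it on its own) by 5.9 kcal/mol, from 61.0 kcal/mol to 55.1 kcal/mol.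

Now the two saddle points, one bond at a time; the bond orders are of Wiberg's kind, in the IAO basis, at B3LYP-D3(BJ)/def2-SVP on the data set's geometries. The changed group stands on C7. The bond to ask about at once is the one between C7 and C3, and here the calculation finds that the share of its change in bond order that C7-C3 has made at the transition state of the methyl member, 34%, and the share of its change in bond order that C3-C7 has made at the transition state of the hydroxy member, 38%, are about the same. Next comes the carbon-oxygen bond at the opposite corner, where the share of its change in bond order that O1-C5 has made at the transition state of the methyl member, 38%, and the share of its change in bond order that C5-O1 has made at the transition state of the hydroxy member, 37%, are about the same. Within the methyl member the calculation finds that at the transition state of the methyl member, O1-C5 and C7-C3 are about equally far along. How far have the two new bonds come on average? By the calculation, the mean share of their change in bond order that the two forming bonds have made at the transition state of the methyl member, 36%, and that at the transition state of the hydroxy member, 37%, are about the same, and the transition state is early in both members. How evenly do the bonds of the ring change? The calculation finds that the synchronicity at the transition state of the methyl member, 0.95, and that at the transition state of the hydroxy member, 0.98, are about the same. What remains is the energy of the ring product against the two reactants, and the calculation finds that the reaction energy in electronic energy at B3LYP-D3/TZVP in the gas phase (between the molecules of the two sides, each as the data set optimised it on its own) for the methyl member, 3.8 kcal/mol, and that for the hydroxy member, 4.4 kcal/mol, are about the same. A second calculation, at the more reliable ωB97M-V/def2-TZVP//B3LYP-D3(BJ)/def2-SVP and with each molecule at its lowest located minimum, gives barriers of 60.3 kcal/mol for the methyl member and 62.6 kcal/mol for the hydroxy member. By those values the methyl member has the lower barrier, the reverse of the order found above.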